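The bonds to be made and broken in `C[C:10]([CH3:4])=[CH:3][CH-:8][N+:2]#[C:5]c1cccc(C(F)(F)F)c1>>C[C:10](=[CH2:4])/[CH:3]=[CH:8]\[N:2]=[CH:5]\c1cccc(C(F)(F)F)c1` are H4-C5, which forms, and H4-C4, which breaks. The step drawn here, read from left to right, is a [1,6] shift of hydrogen from a methyl group, cis to the dipole on the far carbon of the vinyl group, to the nitrile carbon of a C-vinyl nitrile ylide, giving a 2-azatriene. In the reactant `C[C:10]([CH3:4])=[CH:3][CH-:8][N+:2]#[C:5]c1cccc(C(F)(F)F)c1`, C10 carries two methyl groups, one of them C4 with H4 among its three hydrogens, and is double-bonded to C3. C3 bears one hydrogen and is joined to C8, which bears one hydrogen and the formal negative charge. C8 is attached to N2, which bears the formal positive charge and is triple-bonded to C5. C5 has no hydrogen; its other substituent is a phenyl ring with a trifluoromethyl group meta to C5. The atoms C4, C10, C3, C8, N2 and C5 make an open chain of six, with H4 on one end and the ring on the other. H4 passes from one end of that chain to the other, and the bonding between the ends is redrawn: C4-C10 rises to a double bond, C10-C3 drops to a single bond and C3-C8 rises to a double bond. The product `[CH2:4]=[C:10](C)/[CH:3]=[CH:8]\[N:2]=[CH:5]\c1cccc(C(F)(F)F)c1` carries no formal charges. In it, C4 is a methylene end with two hydrogens, C5 bears the former H4 and the ring, and N2 and C5 share a double bond across which C8 and the ring stand trans; C10 and N2 are drawn cis across C3-C8. Barriers from the reactant at its lowest located minimum, in electronic energy, in the gas phase, on geometries optimised at B3LYP-D3(BJ)/def2-SVP. From B3LYP/def2-SVP to B3LYP-D3(BJ)/def2-SVP this step's barrier goes from 15.1 kcal/mol to 12.5 kcal/mol: by -2.6 kcal/mol. The median move among 166 steps of its class computed alike is -1.9 kcal/mol; eight of ten of those steps lie between -3.2 kcal/mol and -0.7 kcal/mol: this step lies inside that span. For a next step of this class computed alike, add the class's median to its barrier at B3LYP/def2-SVP and allow 1.3 kcal/mol either way for the barrier at B3LYP-D3(BJ)/def2-SVP: eight of ten or more of the counted steps lay inside. Before anything is added, this step's two barriers stand 2.6 kcal/mol apart; with the median added the sum reads 13.2 kcal/mol and misses by 0.7 kcal/mol: within the allowance. This step belongs to the 166 steps counted.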